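The groups on the reacting atoms can be read straight off the drawing: `N#Cc1ccc([C:7]#[N+:6][N-:1][C:2](c2ccccc2)=[O:8])cc1>>N#Cc1ccc(-[c:7]2[n:6][n:1][c:2](-c3ccccc3)[o:8]2)cc1`. C7 carries a benzene ring, and that ring bears a cyano group para to C7. C2 carries an unsubstituted phenyl ring and is also bonded to O8, the carbonyl oxygen, which bears no further group. N6 and N1 bear no substituent either. N6 has a formal plus charge and N1 a formal minus charge, and these two nitrogens stand next to each other.

As drawn, from left to right, this step is a ring closure of an N-acyl nitrile imine to a 1,3,4-oxadiazole.

What is the molecule on the left? It is an open chain of five reacting atoms, which run in the order C7, N6, N1, C2, O8. C7 is joined to N6 by a triple bond, and C2 is joined to O8 by a double bond. N1 and C2 are joined by a single bond. The two formal charges cancel, so the molecule is neutral as a whole.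

What is the molecule on the right? It holds one new ring of five atoms: two carbons, two nitrogens and one oxygen. The drawing shows no formal charge on any of them. In this ring O8 stands between C7 and C2, and the two nitrogens stand side by side, across the ring from O8. Both outer rings stay in place as substituents, the one with its cyano group on C7 and the phenyl ring on C2.

Which bonds change between the two drawings? One bond forms: C7-O8 is the new bond, and it joins the two ends of the chain, so the ring closes. Three further bonds keep their atoms and change in order. C7-N6 is drawn triple on the left and as a ring bond on the right. C2-O8 is drawn double on the left and as a ring bond on the right. N1-C2 is drawn single on the left and as a ring bond on the right.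

Which bond is the one to follow along the path? It is C7-O8, the one bond that exists on the right-hand side alone.

How far a bond has come means the share that it has made of its change in Wiberg bond order between the path's two ends; energies are electronic, at B3LYP-D3(BJ)/def2-SVP, in the gas phase, counted from the minimum at the reactant end of the path. 6.2 kcal/mol is the barrier, -33.1 kcal/mol the reaction energy. The saddle point in numbers: C7-O8 2.31 Å (bond order 0.21).

At the saddle point the forming bond has come 16% of its way; its class, 44 steps computed alike, has a median of 16%, with eight of ten from 16% to 17%: this step lies at the lower edge of that span, within a point of its end. Halved at the median of their reaction energies, -31.9 kcal/mol, these steps show a median of 16% at the saddle points of the more downhill half and of 17% in the other half: within a point of each other: in this class the two halves do not part; this step is of the more downhill half. Three classes, computed alike and ordered by their median reaction energies, each with that median and, behind it, the median of how far the bonds have come at its saddle points: this step's class, 44 steps: -31.9 kcal/mol, 16%; a Chapman rearrangement, 111 steps: -18.7 kcal/mol, 46%; an uncatalysed transfer of two hydrogens from an alcohol to a carbonyl group, 40 steps: +5.8 kcal/mol, 51%. On a next step of this step's class allow for one point to either side of the class's median: eight of ten or more of its steps lie within that. This step's reaction energy is better taken from ωB97M-V/def2-TZVP, which on the same geometries gives -42.4 kcal/mol. At ωB97M-V/def2-TZVP the median reaction energy for this step's class would be about -41 kcal/mol in place of -31.9 kcal/mol.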